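Which bonds have to be made, and which broken, in this step? Here it is, read from left to right: `CO[B:5](OC)[CH2:1][CH:9]=[CH2:6].C=C[CH:7]=[O:4]>>C=C[C@@H:7]([CH2:6][CH:9]=[CH2:1])[O:4][B:5](OC)OC`. The step drawn here, read from left to right, is an allylboration of an aldehyde. Two bonds form, C6-C7 and B5-O4, and one breaks, C1-B5. What stands on the left? The first molecule, `[CH2:6]=[CH:9][CH2:1][B:5](OC)OC`, is dimethyl allylboronate: its boron B5 bears two methoxy groups and an allyl group, attached through the methylene end C1, with C9 in the middle and the methylene end C6 at the other terminus. The second, `C=C[CH:7]=[O:4]`, is acrolein, an aldehyde whose carbon C7 is double-bonded to O4 and carries a vinyl group. And on the right? One molecule, `[CH2:1]=[CH:9][CH2:6][C@H:7](C=C)[O:4][B:5](OC)OC`, a borate ester in which B5 has three oxygens on it, O4 among them. What becomes of the allyl chain? Its carbon C6, the end that held no boron, is the one on C7. C6-C9 drops to a single bond, and C9-C1 rises to a double bond, which leaves C1 as the methylene end of a new terminal alkene. O4-C7 drops to a single bond. And C7 itself? On the product side it is a stereocentre, drawn with one configuration. Energies, geometries and harmonic frequencies alike come from B3LYP-D3(BJ)/def2-SVP, gas phase; in this class two molecules become one; the two reaction energies told here are taken between the separate, relaxed molecules of the two sides, as the product side's energy less the reactant side's; free energies are for ideal gases at 298.15 K, each species at 1 atm. In electronic energy the reaction energy is -41.9 kcal/mol, in free energy -25.9 kcal/mol: this step's correction comes to +16.0 kcal/mol. The entropy term alone comes to +13.1 kcal/mol: the product is one molecule where two moved and turned freely, and that motion is now vibration; beside the entropy term stands +2.9 kcal/mol of zero-point energy and thermal enthalpy. Class aside, over 22,021 computed steps in which two molecules become one, none larger than 28 non-hydrogen atoms, the correction has a median of +18.1 kcal/mol, and four in five lie between +16.1 kcal/mol and +19.7 kcal/mol; for a similar step of a class not counted here: add 18.1 kcal/mol to its electronic reaction energy; margin 2.0 kcal/mol. That count is mostly of cycloadditions, though, and a whole class of any kind can lie outside its margin, often at about 15 kcal/mol. Among 98 counted steps of this class the median correction is +16.9 kcal/mol; +15.9 kcal/mol to +18.5 kcal/mol holds four in five; the step told here stands inside that range. The reaction energy in free energy of a further step of this class is estimated by its electronic reaction energy plus 16.9 kcal/mol, the margin being 1.6 kcal/mol, that range's farthest reach from its median; a margin here is on the correction alone, not on the reaction energy's own accuracy. On this step the coarser rule gives -23.8 kcal/mol against -25.9 kcal/mol computed: 2.1 kcal/mol apart, outside the coarser rule's margin of 2.0 kcal/mol. With the class's median instead, -41.9 kcal/mol plus 16.9 kcal/mol makes -25.0 kcal/mol, 0.9 kcal/mol away from the computed -25.9 kcal/mol, inside the class's margin of 1.6 kcal/mol; the nearer estimate is the class's.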